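`N#C[C@@H:2]([CH3:9])[CH2:4][CH:5]=[O:1]`

You have three bonds to deal with, O1-H9 to be made, C9-H9 and C2-C4 to be broken, and they all stand in this reaction: `N#C[C@@H:2]([CH3:9])[CH2:4][CH:5]=[O:1]>>N#C[CH:2]=[CH2:9].[OH:1][CH:5]=[CH2:4]`. A hydrogen-oxygen bond forms, a carbon-carbon bond breaks, a carbon-hydrogen bond breaks, two carbon-carbon single bonds become double bonds and a carbon-oxygen double bond becomes a single bond: this step and the other members of its class, steps that start from one molecule, taken from two public data sets and computed anew, share this pattern of bonds. Membership goes by the changing bonds and by which of them share an atom, not by what else the molecule bears; the largest member has 10 non-hydrogen atoms.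

What is the starting molecule? It is one open chain, an aldehyde that also bears a cyano group. The carbonyl carbon C5 carries O1 and the aldehyde hydrogen, and it is joined to the methylene carbon C4. C4 is joined in turn to C2, a stereocentre that bears the cyano group, one hydrogen and the methyl carbon C9. Where does the hydrogen that moves come from? H9 is one of the three hydrogens on C9, and O1 is the carbonyl oxygen at the other end of the chain. At the saddle point the reacting atoms O1, C5, C4, C2, C9 and H9 form a ring of six atoms. What comes out? You get two molecules, acrylonitrile `[CH2:9]=[CH:2]C#N` and vinyl alcohol `[CH2:4]=[CH:5][OH:1]`. In acrylonitrile C9-C2 rises to a double bond, and the cyano group stands on C2. In vinyl alcohol C4-C5 rises to a double bond, C5-O1 drops to a single bond, and O1 bears the former H9.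

Geometries from B3LYP-D3(BJ)/def2-SVP; on them electronic energies in the gas phase, barriers from the minimum at the reactant end of the path. 54.4 kcal/mol at B3LYP-D3(BJ)/def2-SVP, 61.7 kcal/mol at ωB97M-V/def2-TZVP: this step's barrier moves by +7.3 kcal/mol between the two. That move has a median of +6.4 kcal/mol in its class (32 steps computed alike) and runs from +4.3 kcal/mol to +8.1 kcal/mol in eight of ten: this step lies inside that span. Take the barrier at B3LYP-D3(BJ)/def2-SVP of a next step computed alike and add the median of its class; the barrier at ωB97M-V/def2-TZVP should lie within 2.1 kcal/mol of that: of the steps counted, eight of ten or more bear that out. If nothing is added, this step's barrier at B3LYP-D3(BJ)/def2-SVP is 7.3 kcal/mol off the one at ωB97M-V/def2-TZVP; the class's median added gives a sum of 60.8 kcal/mol, 0.9 kcal/mol away: within the allowance. This step is one of the 32 steps counted.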